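`[Au+:5]<-1(<-[C:1](#[CH:4]1)CN[C:6](=[O:2])c1c(cccc1)-c1cc2ccccc2s1)<-[P:3](C(C)(C)C)(C(C)(C)C)c1ccccc1-c1ccccc1`

A: Gold Au5 holds P3 of a phosphine and, side-on, the alkyne C4-C1 of an amide chain: `[Au+:5]<-1(<-[C:1](#[CH:4]1)CN[C:6](=[O:2])c1c(cccc1)-c1cc2ccccc2s1)<-[P:3](C(C)(C)C)(C(C)(C)C)c1ccccc1-c1ccccc1>>[Au:5](/[CH:4]=[C:1]1\C[NH+]=[C:6](c2ccccc2-c2sc3ccccc3c2)[O:2]1)<-[P:3](C(C)(C)C)(C(C)(C)C)c1ccccc1-c1ccccc1`.

B: The ligands on Au5 at the start include a biphenylyl di-tert-butylphosphine. The system is a singly charged cation, taken without a counterion.

A: What happens at the alkyne?

B: By the drawing, C1-O2 forms, and Au5-C1 breaks. The step is the closure of a five-membered ring by an amide oxygen on a gold-bound alkyne.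

A: The new ring holds C1, O2, C6, the nitrogen and the methylene carbon, and C6 carries an aryl ring bearing a benzothiophenyl group. What lies behind the calculation?

B: Both energies and geometries were taken from a neural network potential, OrbMol v2.

A: Let us hear the forecast first.

B: The forecaster had the drawing, the kind of step, the method and a note on the starting form, and no number. The forecaster took the phosphine as a strong donor that tempered the electrophilicity of the gold-bound alkyne a little, while its size kept the metal linear and left the alkyne open to attack from the side away from gold. It judged that the amide already held O2 near the methylene carbon, leaving rotation about the tether as the main reorganisation. It placed the attack on C1, which supports positive charge better, with gold slipping toward C4. It counted the amide oxygen a good neutral nucleophile and saw the growing cation spread across O2, C6 and the nitrogen and helped by the aryl group, which argued for a modest barrier. It judged that trading a side-on hold for a strong gold-vinyl sigma bond and a new carbon-oxygen bond, with little ring strain, made the step moderately downhill. It pictured an early to middling saddle point, with the bond from C1 to O2 still long and gold well slipped from C1.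

A: And the calculation?

B: OrbMol v2 approximates ωB97M-V/def2-TZVPD, and a small network taught at that level on like steps corrected its electronic energies.

A: Now the energies.

B: Barriers are counted from the starting form, as gas-phase electronic energy. The step crosses a 6.1 kcal/mol barrier. The barrier rests on one starting conformer. On the barrier the forecaster said 9.0 kcal/mol, which is 2.9 kcal/mol too high. The second minimum sits 9.5 kcal/mol below the first. The guess for the end minus the start, -13.0 kcal/mol, lay 3.5 kcal/mol too low.

A: What of the forming bond?

B: C1-O2 is 2.12 Å in the transition structure and 1.47 Å after the step. The guess of 2.05 Å for C1-O2 in the transition structure ended up 0.07 Å too short.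

A: And the bond to gold that breaks?

B: Au5-C1 goes from 2.29 Å through 2.68 Å at the saddle to 2.97 Å. The forecast of 2.65 Å for Au5-C1 at the saddle came out 0.03 Å too short.

A: And the terminal carbon C4?

B: Au5-C4 measures 2.12 Å at the saddle point, against 2.25 Å before the step and 2.06 Å after the step. C4-C1 is 1.22 Å before the step, 1.24 Å at the saddle point and 1.31 Å after the step. The angle Au5-C4-C1 goes from 76° before the step to 102° in the transition state and to 122° after the step.

A: And the amide and the phosphine?

B: O2-C6 passes from 1.22 Å through 1.24 Å at the saddle to 1.30 Å. The angle P3-Au5-C4 is 173° in the transition structure and 177° after the step.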